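I want the bonds first, and I set the step down here: `[Pd:5]([C@@H:3](C(OC)=O)[CH2:6]c1c(C)cc(OC)c2c1C(C=CC2=O)=O)([Cl:1])<-[P:4](C(C)C)(C(C)C)C(C)C>>[PdH:5]<-1(<-[CH:6](=[CH:3]1C(=O)OC)c1c(C)cc(c2c1C(=O)C=CC2=O)OC)([Cl:1])<-[P:4](C(C)C)(C(C)C)C(C)C`
As drawn, Pd5-H6 forms, and C6-H6 breaks; C6 joins Pd5 as part of the bound alkene.
The step is the loss of a beta hydrogen from a palladium alkyl to the metal.
An arrow shows a ligand atom that lends electrons to the metal, and arrows from neighbouring carbons stand for one side-on hold.
Both geometries and energies were computed with the neural network potential OrbMol v2.
Now I read the metal.
The ligands on Pd5 at the start include triisopropylphosphine and chloride.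
C3 is the carbon on Pd5, and it carries a methyl ester.
C6 is its neighbour, and it carries H6 and a naphthoquinone unit with methyl and methoxy groups on it.
The drawing still leaves me three questions.
What is H6 doing before it moves?
Though it is not drawn, at the start H6 and C6 are already held by Pd5, an agostic contact.
How do the ligands stand around Pd5?
On Pd5, C3 lies opposite P4 at the start and the former H6 opposite Cl1 at the end; rearranged forms were not computed.
How does the alkene come out?
At the end the two groups on the bound alkene stand on opposite sides of the double bond.
Next I follow the shape through the three points.
How far has H6 left C6 at the saddle?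
In the first minimum C6-H6 is 1.18 Å, at the transition state 1.66 Å.
And how far along is its contact with the metal?
Pd5-H6 passes from 1.55 Å at the saddle point to 1.53 Å in the second minimum.
What do the two carbons do on Pd5?
In the first minimum Pd5-C6 is 2.31 Å, at the transition state 2.24 Å, and Pd5-C3 goes from 2.04 Å in the first minimum to 2.17 Å in the transition structure and to 2.32 Å in the second minimum.
What happens between those two carbons?
C3-C6 stands at 1.41 Å at the saddle point, against 1.49 Å in the first minimum and 1.36 Å in the second minimum.
Do the phosphine and the chloride stay put?
Pd5-P4 is 2.34 Å in the first minimum, 2.27 Å at the transition state and 2.23 Å in the second minimum, and Pd5-Cl1 runs from 2.32 Å in the first minimum to 2.37 Å at the saddle point and to 2.41 Å in the second minimum.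
I check one angle at the metal as well.
The angle C3-Pd5-Cl1 passes from 97° in the first minimum to 96° in the transition structure and to 85° in the second minimum.
OrbMol v2 imitates ωB97M-V/def2-TZVPD, and a small network trained at that level on like steps corrected its electronic energies.
Now I turn to the energies.
Barriers start from the starting form, in gas-phase electronic energy.
I find a climb of 3.1 kcal/mol to the saddle point.
One initial conformer underlies the barrier.
The end minus the start comes to -0.3 kcal/mol, and the two count as level.
The electronic energies contain no zero-point energy, while a hydrogen moves in this step.
Just this one step of the cycle was computed.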